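`Oc1ccc([C@@H:4]2[CH:3]=[CH:5][CH:7]=[CH:1]2)cc1`

The case is a substituted cyclopentadiene, and the structures as drawn can be read before any energy enters. A five-membered carbon ring carries, on its one saturated carbon C4, a hydrogen atom H4 and a hydroxyphenyl group; the hydroxyl group of that six-membered ring stands at the position opposite its attachment to C4. C4 has two ring neighbours, C1 and C3, and each of them bears one hydrogen and belongs to a double bond, C7-C1 on one side and C3-C5 on the other. C5 and C7 are joined by the single bond that completes the ring. The reaction as drawn is `Oc1ccc([C@@H:4]2[CH:3]=[CH:5][CH:7]=[CH:1]2)cc1>>Oc1ccc([C:4]2=[CH:3][CH:5]=[CH:7][CH2:1]2)cc1`.

Reading across the arrow, the ring keeps its five carbons and the hydroxyphenyl group stays on C4. What differs is the place of one hydrogen. In the product C1 is the saturated carbon, a methylene carrying the former H4 beside its own hydrogen, and C4 has become a member of a double bond while keeping the hydroxyphenyl group. H4-C4 breaks and H4-C1 forms, and C4 and C1 are direct neighbours in the ring. The double bonds change places in the same step: C4-C3 rises to a double bond, C5-C7 rises to a double bond, C3-C5 drops to a single bond and C7-C1 drops to a single bond. The hydroxyphenyl group carries no labels, and none of its bonds changes in the drawing. The structures fix the connectivity at the two ends; how high the pass between them lies is a question for the calculation.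

Energies are electronic, at B3LYP-D3(BJ)/def2-SVP; the barrier is counted from the minimum at the reactant end of the path; each number in a solvent rests on single points at the gas-phase geometries and is set against the gas phase; 0.5 kcal/mol or less counts as about the same. For the passage of H4 from C4 to C1 the calculation gives a barrier of 23.1 kcal/mol in the gas phase. Acetonitrile lowers the barrier by 1.1 kcal/mol in the conductor-like model and lowers it by 1.8 kcal/mol in SMD. Toluene lowers the barrier by 0.6 kcal/mol in the conductor-like model and lowers it by 0.9 kcal/mol in SMD. Between the two solvents in the conductor-like model the barrier differs by 0.5 kcal/mol, which counts as about the same. By charge is meant the IAO charge. The named atoms are the ring carbons C1, C3, C4, C5 and C7 and the hydrogen H4, and at them H4-C1 forms, H4-C4 breaks, C4-C3 rises to a double bond, C5-C7 rises to a double bond, C3-C5 drops to a single bond and C7-C1 drops to a single bond. Signs aside, the named atoms bear 0.21 e more charge at the transition state than at the reactant end of the path. In every 100 steps computed alike whose named atoms bear over 0.10 e more charge, signs aside, at the transition state, acetonitrile in the conductor-like model lowers the barrier in 64, raises it in 16 and leaves it about the same in 20: this step belongs to the 64 with the lower barrier; in SMD acetonitrile lowers this step's barrier.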